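Question: how high is the barrier of the step below, and which numbers can stand for its one saddle point? A neural network potential, OrbMol v2, did the calculation.

In the substrate `COc1ccc([C@@H](C)n2c(=O)n3cnc(C(N)=O)c3n[n:6]2)cc1`, N6 is a ring nitrogen of a six-membered ring and bears no substituent. One of its neighbours is a second ring nitrogen with no substituent. The other is the ring nitrogen that carries a carbon bearing a methyl group and a methoxy-substituted benzene ring, and a carbonyl carbon sits next to that nitrogen. In the allyl bromide `C=C[CH2:8][Br:7]`, C8 is a methylene carbon bonded to Br7 and to a vinyl group.

Drawn whole, the step is `COc1ccc([C@@H](C)n2c(=O)n3cnc(C(N)=O)c3n[n:6]2)cc1.C=C[CH2:8][Br:7]>>C=C[CH2:8][n+:6]1nc2c(C(N)=O)ncn2c(=O)n1[C@H](C)c1ccc(OC)cc1.[Br-:7]`. N6-C8 forms and C8-Br7 breaks. The product has a formal positive charge on the ring, at N6, and a separate bromide ion.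

This is a displacement of halide from an alkyl halide by the ring nitrogen of a pyridine-type heteroarene.

How high is the barrier of this step? Which value belongs to which kind of energy?

To set the terms, the scale is gas-phase electronic energy, and a barrier counts from the separated molecules, where nothing else is named.

The calculation gives this step a barrier that comes to 41.0 kcal/mol in electronic energy. Only one starting conformer was followed.

The same saddle point has a barrier that comes to 55.7 kcal/mol in free energy (Grimme, 1 atm). Set beside the bare number, the barrier rises by 14.7 kcal/mol when free energy (Grimme, 1 atm) takes the place of electronic energy.

A standard state is the agreed pressure or concentration of each species at which a free energy is quoted, so the same saddle point carries a different free energy under a different standard state. Under the other standard state, the computed step has a barrier that comes to 53.8 kcal/mol in free energy (Grimme, 1 M). On that footing, the barrier rises by 12.8 kcal/mol when free energy (Grimme, 1 M) takes the place of electronic energy. The potential was trained on ωB97M-V/def2-TZVPD.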